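Which bonds have to be made and broken in `COC(=O)[C:1]1=[C:3](C(=O)OC)[CH2:5][C:8](=O)[O:7][CH2:2]1>>COC(=O)[C:1]([C:3](C(=O)OC)=[CH2:5])=[CH2:2].O=[C:8]=[O:7]`? The step drawn here, read from left to right, is a retro-hetero-Diels-Alder loss of carbon dioxide from a 3,6-dihydro-2-pyranone to a diene.

Two bonds break, C5-C8 and C2-O7, and the remaining changes lie between atoms that are already bonded to each other. C5-C3 rises to a double bond. C1-C2 rises to a double bond. C3-C1 drops to a single bond. O7-C8 rises to a double bond.

The reactant is a neutral six-membered ring of five carbons and one oxygen, with the sequence C1, C3, C5, C8, O7, C2. C1 and C3 are the two ends of the ring double bond, and each of them carries a methyl ester group, which gives each of these atoms three carbon neighbours and no hydrogen. C5 is a methylene carbon between C3 and C8. C2 is a methylene carbon between C1 and O7. C8 is a carbonyl carbon: it carries a doubly bonded oxygen outside the ring and is singly bonded to the ring oxygen O7.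

The products are two neutral molecules. One is an open-chain diene of four carbons, in the sequence C2, C1, C3, C5, with a methylene end at C2 and another at C5, and with the two ester groups on its inner carbons. The other is carbon dioxide, made up of C8, O7 and the former carbonyl oxygen.

Every barrier here is an electronic energy at B3LYP-D3(BJ)/def2-SVP; barriers are heights above the reactant at its lowest located minimum; the structures are the gas-phase ones throughout, and a solvent model is laid on them in single-point calculations. In a conductor-like polarizable continuum model of acetonitrile this step's barrier is 40.4 kcal/mol; in the SMD (solvation model based on density) continuum model of acetonitrile it is 41.0 kcal/mol; the shift with the change of model is +0.6 kcal/mol. In the class as counted, 493 steps, the barrier shifts by a median of +0.7 kcal/mol, in eight of ten steps by +0.3 kcal/mol to +1.1 kcal/mol; this step belongs to those counted and lies within that span. Should a further step of the class come up, add 0.7 kcal/mol to its barrier in the conductor-like model of acetonitrile to estimate the one in the SMD model of acetonitrile, plus or minus 0.4 kcal/mol (so far does the span reach from its median); the margin is as wide as the shift scatters in the class and says nothing of a model's accuracy; more than half of the median shift is margin here (0.4 kcal/mol of 0.7 kcal/mol): the direction carries to a further step, the size much less so. With this step's own numbers the rule reads 40.4 kcal/mol plus 0.7 kcal/mol, or 41.1 kcal/mol; in the SMD model of acetonitrile the calculation finds 41.0 kcal/mol, so that 0.1 kcal/mol lies between the two, inside the margin; without the 0.7 kcal/mol of the rule the gap is 0.6 kcal/mol.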